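Which bonds have to be made and broken in `Brc1ccc([C:11](=[CH:1]/[CH:8]=[CH2:7])/[CH:10]=[CH:3]\[CH3:2])cc1>>Brc1ccc([C:11](/[CH:1]=[CH:8]\[CH3:7])=[CH:10]/[CH:3]=[CH2:2])cc1`? H2-C7 has to form and H2-C2 has to break. What else must change for that to happen? C2 starts as a methyl end carrying H2, and C7 starts as a methylene end. Between them stand C3, C10, C11, C1 and C8, which makes a chain of seven carbons from C2 to C7, with the bromophenyl ring on C11 on both sides. The three double bonds of the left side have to shift along this chain: C2-C3 rises to a double bond, C3-C10 drops to a single bond, C10-C11 rises to a double bond, C11-C1 drops to a single bond, C1-C8 rises to a double bond and C8-C7 drops to a single bond. Read without its labels, the right side is the same compound as the left.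

The step drawn here, read from left to right, is a [1,7]-sigmatropic hydrogen shift.

Two questions stay open. How high is the saddle point above the reactant, and what separates the two sides in energy? Before any number can be trusted, a sceptic also has to ask where the structures come from. The saddle point and the minima on both sides were optimised at B3LYP-D3(BJ)/def2-SVP, and every other level here is a single point on those geometries.

Unless something else is named, an energy here is an electronic energy at B3LYP-D3(BJ)/def2-SVP in the gas phase, and a barrier is counted from the reactant at its lowest located minimum. The climb from the reactant comes out as a 20.8 kcal/mol barrier in electronic energy above the reactant at its lowest located minimum at B3LYP-D3(BJ)/def2-SVP in the gas phase. For the two sides, the calculation arrives at a reaction energy in electronic energy between the separate, relaxed molecules of the two sides at B3LYP-D3(BJ)/def2-SVP in the gas phase that comes to 0.0 kcal/mol.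

What is left once the dispersion term is taken out of the level? On those geometries the climb comes to a 21.7 kcal/mol barrier in electronic energy above the reactant at its lowest located minimum at B3LYP/def2-SVP//B3LYP-D3(BJ)/def2-SVP in the gas phase. Put as a statement about that term, at B3LYP-D3(BJ)/def2-SVP, in electronic energy, the D3(BJ) dispersion term moves the barrier, counted from the reactant at its lowest located minimum, by 0.9 kcal/mol, which counts as about the same. The two sides now stand at a reaction energy in electronic energy between the separate, relaxed molecules of the two sides at B3LYP/def2-SVP//B3LYP-D3(BJ)/def2-SVP in the gas phase that comes to 0.0 kcal/mol.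

Next the dispersion term returns and the basis set is exchanged. What has to be known here is the size of the shift. On the same geometries the climb comes to a 21.9 kcal/mol barrier in electronic energy above the reactant at its lowest located minimum at B3LYP-D3(BJ)/6-31G(d)//B3LYP-D3(BJ)/def2-SVP in the gas phase. In direct terms, going from B3LYP-D3(BJ)/def2-SVP to B3LYP-D3(BJ)/6-31G(d)//B3LYP-D3(BJ)/def2-SVP, in electronic energy in the gas phase, raises the barrier, counted from the reactant at its lowest located minimum, by 1.2 kcal/mol. For the two sides the calculation yields a reaction energy in electronic energy between the separate, relaxed molecules of the two sides at B3LYP-D3(BJ)/6-31G(d)//B3LYP-D3(BJ)/def2-SVP in the gas phase that comes to 0.0 kcal/mol.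

One question remains: what comes of another functional paired with another basis set? On those same geometries the climb comes to a 25.2 kcal/mol barrier in electronic energy above the reactant at its lowest located minimum at ωB97X-D/def2-TZVP//B3LYP-D3(BJ)/def2-SVP in the gas phase. Set against the level of the geometries, going from B3LYP-D3(BJ)/def2-SVP to ωB97X-D/def2-TZVP//B3LYP-D3(BJ)/def2-SVP, in electronic energy in the gas phase, raises the barrier, counted from the reactant at its lowest located minimum, by 4.4 kcal/mol. The two sides stand at a reaction energy in electronic energy between the separate, relaxed molecules of the two sides at ωB97X-D/def2-TZVP//B3LYP-D3(BJ)/def2-SVP in the gas phase that comes to 0.0 kcal/mol.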